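In `Fc1ccccc1[CH2:7][OH:6].C[N:4]=[CH2:8]>>Fc1ccccc1[CH:7]=[O:6].C[NH:4][CH3:8]`, the bonds to be made are H7-C8 and H6-N4, and the bonds to be broken are H7-C7 and O6-H6. The step drawn here, read from left to right, is an uncatalysed transfer of two hydrogens from an alcohol to an imine. The alcohol has its hydroxyl group on C7, a carbon joined to the benzene ring that holds two hydrogens, H7 and an unlabelled one. The ring has a fluorine on the carbon next to the one bearing C7. In the hydroxyl group, O6 holds H6. In the imine, N4 bears a methyl group and is double-bonded to C8, a methylene end with two hydrogens. H7 passes from C7 to C8, and H6 passes from O6 to N4: they leave neighbouring atoms of the alcohol and arrive on neighbouring atoms of the imine. C7-O6 rises to a double bond, which makes C7 an aldehyde carbon with a single hydrogen. C8-N4 drops to a single bond. C8 is now a methyl group with three hydrogens, and N4, holding H6 and two methyl groups, is the nitrogen of dimethylamine. A barrier is counted from the separated molecules; the geometries are those optimised in the gas phase, and a solvent model enters by single-point energies on them; all barriers rest on electronic energies from B3LYP-D3(BJ)/def2-SVP. In the gas phase this step's barrier is 15.3 kcal/mol; in a conductor-like polarizable continuum model of acetonitrile it is 16.7 kcal/mol: a change of +1.4 kcal/mol. With 167 steps of this class counted, a median shift of +1.3 kcal/mol is found, and a span of +0.6 kcal/mol to +1.9 kcal/mol for eight of ten; this step belongs to those counted and lies within that span. For a further step that belongs to this class, its barrier in the gas phase plus 1.3 kcal/mol stands for the one in the conductor-like model of acetonitrile, plus or minus 0.7 kcal/mol (so far does the span reach from its median); the margin takes up the spread of the shift: how near a continuum model comes to a real solvent is another matter; more than half of the median shift is margin here (0.7 kcal/mol of 1.3 kcal/mol): the direction carries to a further step, the size much less so. Taking this step as the case, 15.3 kcal/mol plus 1.3 kcal/mol is 16.6 kcal/mol, and the calculation in the conductor-like model of acetonitrile has 16.7 kcal/mol, so that 0.1 kcal/mol lies between the two, inside the margin; without the 1.3 kcal/mol of the rule the gap is 1.4 kcal/mol. On the same geometries the more reliable ωB97M-V/def2-TZVP gives this step a gas-phase barrier of 26.3 kcal/mol.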